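Note to self: pin down what the barrier means for this step. The bonds to account for in `C[N+:9](=[CH2:7])[N-:3]C(=O)C(F)(F)F.C[C:5](CO)=[CH2:1]>>C[N:9]1[CH2:7][C@@:5](C)(CO)[CH2:1][N:3]1C(=O)C(F)(F)F`: C7-C5 forms and N3-C1 forms. C7-N9 drops to a single bond, and C5-C1 drops to a single bond. As drawn, from left to right, this step is a 1,3-dipolar cycloaddition of an azomethine imine to an alkene.

Reading the left side: N9 carries a methyl group, the methylene end C7 and N3, with the formal plus on N9 and the formal minus on N3. N3 also carries the trifluoroacetyl group. In the alkene, C1 is a methylene end, and C5 carries a methyl group and a hydroxymethyl group. C7 joins C5 and C1 joins N3, so a ring closes. The product `CN1C[C@@](C)(CO)CN1C(=O)C(F)(F)F` has a five-membered ring holding two nitrogens side by side. The transition state of this path is exo, with the methyl group as reference.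

What is the height of the climb from these structures to the saddle point? From which starting point is it counted? And what happens to the number when the energy comes from another level on the same geometries?

Here the level is ωB97M-V/def2-TZVP//B3LYP-D3(BJ)/def2-SVP in the gas phase, energies are told in electronic energy and a barrier is measured from the separated molecules, save where something else is named. For this saddle point the calculation gives a 14.3 kcal/mol barrier at ωB97M-V/def2-TZVP//B3LYP-D3(BJ)/def2-SVP in the gas phase, in electronic energy, above the separated molecules.

Does the number change with the starting point? The same saddle point also carries an 18.8 kcal/mol barrier at ωB97M-V/def2-TZVP//B3LYP-D3(BJ)/def2-SVP in the gas phase, in electronic energy, above the complex of the two partners. How far apart do the two zeros lie at the level of the geometries? Counted from the complex of the two partners the barrier in electronic energy at B3LYP-D3(BJ)/def2-SVP in the gas phase is 8.9 kcal/mol higher than counted from the separated molecules. Keep basis-set superposition in mind: with a double-zeta basis, partners that sit close use each other's basis functions, so the complex and the saddle point both come out a few kcal/mol too low relative to the separated molecules.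

Now hold the structures still and swap the level. One set of structures, the saddle point and the minima on both sides as optimised at B3LYP-D3(BJ)/def2-SVP, gives a barrier in electronic energy above the separated molecules in the gas phase of 6.0 kcal/mol at B3LYP-D3(BJ)/def2-SVP, 16.6 kcal/mol at B3LYP/6-31G(d), 11.2 kcal/mol at PBE0-D3(BJ)/def2-TZVP, 9.3 kcal/mol at ωB97X-D/def2-SVP and 14.3 kcal/mol at ωB97M-V/def2-TZVP. Take the shifts one by one, each against the geometry's own level. Set against B3LYP-D3(BJ)/def2-SVP, B3LYP/6-31G(d)//B3LYP-D3(BJ)/def2-SVP raises the barrier, counted from the separated molecules, by 10.6 kcal/mol; both barriers are in electronic energy in the gas phase. Next, set against B3LYP-D3(BJ)/def2-SVP, PBE0-D3(BJ)/def2-TZVP//B3LYP-D3(BJ)/def2-SVP raises the barrier, counted from the separated molecules, by 5.2 kcal/mol; both barriers are in electronic energy in the gas phase. And then, set against B3LYP-D3(BJ)/def2-SVP, ωB97X-D/def2-SVP//B3LYP-D3(BJ)/def2-SVP raises the barrier, counted from the separated molecules, by 3.3 kcal/mol; both barriers are in electronic energy in the gas phase.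

Where does the step lead? The step has a reaction energy of -31.7 kcal/mol at B3LYP-D3(BJ)/def2-SVP in the gas phase, in electronic energy, between the minima at the two ends of the path. The path ends on a reaction energy of -36.7 kcal/mol at ωB97M-V/def2-TZVP//B3LYP-D3(BJ)/def2-SVP in the gas phase, in electronic energy, between the minima at the two ends of the path.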